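Notes to self on the ring closure of `[CH2-]/[N+](C)=C\C#N` with `C#CBr`, starting at the reactant end, where the two partners are still separate molecules and every bond is as drawn.

Labelled versions to keep the atoms straight: `C/[N+:5]([CH2-:9])=[CH:6]/C#N` and `Br[C:3]#[CH:8]`. In the ylide, N5 carries the positive formal charge and a methyl group. On one side of N5 is the methylene carbon C9 with the negative formal charge; on the other side is C6, which bears the cyano group. In the alkyne, C3 is the carbon with the bromine and C8 is the terminal carbon with the hydrogen.

The product is `C[N:5]1[CH2:9][CH:8]=[C:3](Br)[C@@H:6]1C#N`, a five-membered ring. Reading the two drawings against each other: C6-C3 forms and C9-C8 forms. That puts the bromine-bearing carbon next to the cyano-bearing carbon in the ring. The triple bond C3-C8 drops to a double bond, and the double bond N5-C6 drops to a single bond. The formal charges on N5 and C9 are gone in the product.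

Questions to carry along the path. How high is the barrier? Where in the bond-changing stretch does the transition state lie, and how long are the two new bonds there? Do C6-C3 and C9-C8 change together or one after the other? What do the two bonds look like close to the product end?

Conventions, said once. For everything that follows, energies are given in electronic energy at B3LYP-D3(BJ)/def2-SVP in the gas phase, unless something else is named, and a barrier is counted from the complex of the two partners. For the bonding descriptors, the bond orders are of Wiberg's kind, in the IAO basis and the charges are IAO charges.

Now walk the path. The thing to look at at the top of the profile is the pair of carbon-carbon contacts between the two partners. In the calculation, 25% into the stretch of the path in which the bonds change, the electronic energy at B3LYP-D3(BJ)/def2-SVP in the gas phase stands at 5.4 kcal/mol above the complex of the two partners; C6-C3 is 2.53 Å long (bond order 0.18), C9-C8 is 2.45 Å long (0.22). As for the location of the saddle point, the transition state lies at 25% of the stretch of the path in which the bonds change. The climb itself comes out as a 5.4 kcal/mol barrier in electronic energy above the complex of the two partners at B3LYP-D3(BJ)/def2-SVP in the gas phase. A single point on the same geometry gives a 6.8 kcal/mol barrier in electronic energy above the complex of the two partners at ωB97M-V/def2-TZVP//B3LYP-D3(BJ)/def2-SVP in the gas phase.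

Next question is the sequence of the two new bonds, with one end at the brominated carbon and the other at the unsubstituted one. Following the computed bond orders, along the path C9-C8 and C6-C3 change together.

Last stop is close to the product end. What to check here is where the two ring-closing contacts stand and where the energy stands against the same zero. In the optimised path, 97% into the stretch of the path in which the bonds change, the electronic energy at B3LYP-D3(BJ)/def2-SVP in the gas phase stands at 61.2 kcal/mol below the complex of the two partners; C6-C3 is 1.62 Å long (bond order 0.91), C9-C8 is 1.60 Å long (0.96).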